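`C[C@@H]1[CH2:6][C@@H:4]1[C@@H:8](C)[OH:5]`

The bonds of this step change in a ring of four atoms at the saddle point, C4, C6, C8 and O5, in the reaction `C[C@@H]1[CH2:6][C@@H:4]1[C@@H:8](C)[OH:5]>>C[C@@H]1[CH2:6][C@@H:8](C)[CH:4]1[OH:5]`. A carbon-carbon bond forms, a carbon-oxygen bond forms, a carbon-carbon bond breaks and a carbon-oxygen bond breaks: this pattern the step shares with the other members of its class, steps that start from one molecule, all from two public data sets, all recomputed at one level. Membership goes by the changing bonds and by which of them share an atom, not by what else the molecule bears; the largest member has 10 non-hydrogen atoms. The reactant is a cyclopropane with two substituents. One unlabelled ring carbon carries a methyl group and one hydrogen, C6 is the ring methylene, and C4 carries one hydrogen and the side chain. That side chain begins at C8, a secondary alcohol carbon bearing one hydrogen, a methyl group and the hydroxyl oxygen O5. C4-C6 is a bond of the cyclopropane, and it breaks. C8-O5 joins the side-chain carbon to the hydroxyl oxygen, and it breaks as well. C8-C6 forms, joining the side-chain carbon to the methylene. O5-C4 forms, placing the hydroxyl group on the carbon that carried the side chain. The product is a cyclobutanol, whose new four-membered carbocycle consists of C4, C6, C8 and the methyl-bearing carbon. In it C4 bears the hydroxyl group and one hydrogen, C8 bears a methyl group and one hydrogen, and C6 links C8 to the methyl-bearing carbon. The reactant as drawn has its configuration marked at C4, at C8 and at the methyl-bearing carbon; the product as drawn has it marked at C8 and at the methyl-bearing carbon, with C4 unmarked. In this class one molecule passes through the saddle point; its barriers here are measured from the minimum at the reactant end of the path, at B3LYP-D3(BJ)/def2-SVP, on that level's own geometries and harmonic frequencies, the gas ideal at 1 atm, 298.15 K. To the electronic barrier are added the changes in zero-point energy and thermal enthalpy and the entropy term, which is minus the temperature times the change in entropy. -4.0 kcal/mol: that is the correction of this step, whose barrier is 89.3 kcal/mol in electronic energy and 85.3 kcal/mol in free energy. -0.4 kcal/mol is the entropy term by itself: translation and nearly all rotation of the single molecule carry through to the saddle point unchanged. The class is counted over 92 steps: their median correction is -4.9 kcal/mol, and four in five of them fall between -6.5 kcal/mol and -2.4 kcal/mol; the step told here lies inside that range. On a further step of the class take 4.9 kcal/mol off the electronic barrier and keep a margin of 2.5 kcal/mol: that held in at least four of five counted steps. Here: 89.3 kcal/mol less 4.9 kcal/mol leaves 84.4 kcal/mol, against 85.3 kcal/mol computed: 0.9 kcal/mol apart, inside the margin.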